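In `c1ccccc1CN/C(Nc1ccc(C#N)cc1)=N\C[C:6]([O-:3])=O.[CH3:7][Cl:5]>>[O:3]([CH3:7])[C:6](=O)C/N=C(\NCc1ccccc1)Nc1ccc(cc1)C#N.[Cl-:5]` the bonds at stake are O3-C7, which forms, and C7-Cl5, which breaks. The drawing shows a substitution of halide by a carboxylate.

On the left, O3 bears the formal negative charge of the carboxylate and is bonded to C6, while C7 is the methyl carbon, bonded to Cl5. On the right, C7 is bonded to O3 in an ester group, and Cl5 stands alone as chloride, carrying the charge. The rest of the substrate, with its cyano group and its benzyl group, is drawn unchanged.

Three questions are open. How high is the saddle point between the two sides? How does that number change with the kind of energy? And how does it change with the zero of the count?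

Now to the height: the scale is gas-phase electronic energy, from the separate molecules, unless said otherwise. Behind coordinates and energies stands a neural network potential, OrbMol v2. The step has a barrier of 6.2 kcal/mol, in electronic energy, above the separate molecules. One starting conformer underlies the barrier.

Next, the kind of energy. The treatment of low modes after Grimme gives each vibration an entropy between that of a harmonic oscillator and that of a free rotor, closer to the rotor the softer the vibration, while zero-point energy and enthalpy stay harmonic. In free energy (low modes after Grimme, 1 atm and 298 K), the barrier counted from the isolated molecules is 11.8 kcal/mol above its value in electronic energy. The step then has a barrier of 18.0 kcal/mol, in free energy, above the separate molecules.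

Last, the zero. For two partners the count can open with the molecules apart, or with the substrate and the chloromethane held together in one minimum of their own. Where does the saddle point stand against that minimum? This step has a barrier of 16.7 kcal/mol, in electronic energy, above the complex of the two partners. Counting from the complex of the two partners instead of the isolated molecules puts 10.5 kcal/mol on the electronic barrier. Beside these stands a barrier of 18.3 kcal/mol, in free energy, above the two partners' complex. The potential approximates ωB97M-V/def2-TZVPD.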